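`CCC(=O)C[c:6]1[n:7][n:3][n:4](C)[n:1]1>>CCC(=O)C[C:6]#[N+:1][N-:4]C.[N:7]#[N:3]`

`C[n:4]1[n:3][n:7][c:6](CC2CCCC2)[n:1]1>>C[N-:4][N+:1]#[C:6]CC1CCCC1.[N:3]#[N:7]`

The two reactions shown share their class: either one, taken from left to right as drawn, is a loss of dinitrogen from a 2-substituted tetrazole to a nitrile imine.

Both the propanoyl member and the cyclopentyl member have the same five-membered ring on the left-hand side, closed through C6, N7, N3, N4 and N1, with a methyl group on N4 and a methylene carbon on C6. On the right-hand side of each stand two molecules: dinitrogen, made of N3 and N7, and an open chain in which the methylene carbon is bonded to C6, C6 to N1 and N1 to N4, with the methyl group on N4. N1 carries a formal positive charge there and N4 a formal negative one. Two ring bonds are gone, C6-N7 and N4-N3. C6-N1 is drawn as a triple bond on the right-hand side, and so is N3-N7; on the left-hand side both are ring bonds. The one changed group sits on the methylene carbon: a propanoyl group in the propanoyl member, a cyclopentyl group in the cyclopentyl member. That group is bonded to no atom whose bonds change. The methylene carbon lies between it and C6 on both sides of each reaction.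

Right-hand side less left-hand side, taken between the separate, relaxed molecules of the two sides: that is either member's reaction energy; the level B3LYP-D3(BJ)/def2-SVP and electronic energy are common to the four reaction energies; a difference of 1.0 kcal/mol or less is too close to call; above that, the lower reaction energy is the more negative or less positive one; the same structures, those optimised in the gas phase, are used in both media.

In the gas phase the reaction energy of the propanoyl member is 27.8 kcal/mol and that of the cyclopentyl member 27.1 kcal/mol; the two differ by 0.7 kcal/mol: too close to call.

The propanoyl member has a reaction energy of 30.3 kcal/mol in a conductor-like polarizable continuum model of acetonitrile, the cyclopentyl member one of 29.2 kcal/mol, so that the cyclopentyl member lies 1.1 kcal/mol lower.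

The difference, the cyclopentyl member's reaction energy less the propanoyl member's, is itself a reaction energy: that of a formal exchange, the cyclopentyl member's reaction run forwards and the propanoyl member's run backwards.

Between the gas phase and the conductor-like model of acetonitrile the shifts in reaction energy are +2.5 kcal/mol for the propanoyl member, +2.1 kcal/mol for the cyclopentyl member; the difference was -0.7 kcal/mol and becomes -1.1 kcal/mol: a change of 0.4 kcal/mol.

In this class, where 46 pairs of 46 reactions are counted, a reaction energy shifts by 2.2 kcal/mol in the median, a difference by 0.6 kcal/mol (sizes only); eight in ten differences change by 1.6 kcal/mol at most; 29 pairs can be ranked in the gas phase, and in the conductor-like model of acetonitrile the ranking is unchanged in 23, reversed in none and lost, as too close, in 6; this pair is one of the pairs counted for the class.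

Looking ahead to the next pair of this class, estimate the difference in the conductor-like model of acetonitrile by the one in the gas phase; eight times out of ten the two lie within 1.6 kcal/mol; in 23 of the 29 ranked pairs the lower member stays the same; single reaction energies are shifted at least twice as much, 2.2 kcal/mol against 0.6 kcal/mol in the median; what is measured is the change of medium, not the error of the continuum model.

The rule, applied to this pair, misses by 0.4 kcal/mol, within the 1.6 kcal/mol allowed; and a ranking is possible in the conductor-like model of acetonitrile (the cyclopentyl member lower) but not in the gas phase.

How often such an estimate holds was counted on some computed cases of the class; for further cases it may hold less often.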